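Which bonds have to be made and which broken when `C[n:8]1[n:7][n:6][c:2](-c2ccc(C3CCC3)cc2)[n:5]1>>C[N-:8][N+:5]#[C:2]c1ccc(C2CCC2)cc1.[N:7]#[N:6]` is read from left to right, and what sits on the atoms involved?

The step drawn here, read from left to right, is a loss of dinitrogen from a 2-substituted tetrazole to a nitrile imine.

Two bonds break, C2-N6 and N8-N7, and the drawing marks no new bond between atoms that start apart. Take the reactant `C[n:8]1[n:7][n:6][c:2](-c2ccc(C3CCC3)cc2)[n:5]1` atom by atom. Its five-membered ring runs from N8 through N7 and N6 to C2, then through N5 and back to N8. Four of those five ring atoms are nitrogen, and C2 is the one carbon. N8 carries a methyl group, and C2 carries a phenyl ring whose para position bears a cyclobutyl group. N7, N6 and N5 carry no substituent. Breaking C2-N6 and N8-N7 cuts the ring on the two sides of the neighbouring pair N7 and N6, and that pair departs as `[N:7]#[N:6]`, drawn with a triple bond between N7 and N6. The other product, `C[N-:8][N+:5]#[C:2]c1ccc(C2CCC2)cc1`, has N8, N5 and C2 in a row. In it, N8 is drawn with a formal negative charge and N5 with a formal positive charge. C2-N5, a ring bond in the tetrazole, is drawn there as a triple bond. C2 now has two neighbours, N5 and the phenyl ring, and N8 has two as well, the methyl carbon and N5.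

As its zero a barrier has the reactant at its lowest located minimum; every barrier here is an electronic energy at B3LYP-D3(BJ)/def2-SVP; the structures are the gas-phase ones throughout, and a solvent model is laid on them in single-point calculations. The barrier of this step is 44.0 kcal/mol in the gas phase, 45.8 kcal/mol in a conductor-like polarizable continuum model of toluene, and the shift is +1.8 kcal/mol. Looking at all 274 counted steps of this class, eight of ten shifts lie from +0.6 kcal/mol to +2.0 kcal/mol, around a median of +1.7 kcal/mol; this step, itself counted, lies within that span. With a further step of the class in view, the barrier in the conductor-like model of toluene is estimated as the one in the gas phase plus 1.7 kcal/mol; the margin on that is 1.1 kcal/mol, the span's greatest distance from the median; the margin takes up the spread of the shift: how near a continuum model comes to a real solvent is another matter; at 1.1 kcal/mol the margin is over half of the median's 1.7 kcal/mol: the rule says which way the barrier shifts rather than how far. Worked through for this step, 44.0 kcal/mol plus 1.7 kcal/mol equals 45.7 kcal/mol; the calculation in the conductor-like model of toluene gives 45.8 kcal/mol; the two lie 0.1 kcal/mol apart, inside the margin; had nothing been added, 1.8 kcal/mol would lie between the two.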